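`C[C:5](=O)[O:2]/[CH:3]=[N:1]/c1ccccc1`

N1-C5 forms and O2-C5 breaks in `C[C:5](=O)[O:2]/[CH:3]=[N:1]/c1ccccc1>>C[C:5](=O)[N:1](c1ccccc1)[CH:3]=[O:2]`. The step drawn here, read from left to right, is a Mumm rearrangement. The left side is one open-chain molecule, an isoimide, and the right side is one open-chain molecule, an imide. In the reactant, C5 is the carbonyl carbon of an acetyl group, and its single bond to O2 is what ties that group to the rest of the molecule. O2 is joined to C3 by a single bond, and C3 carries one hydrogen and a double bond to N1. N1 bears a phenyl ring and has its double bond to C3 as its other link. C5 and N1 are unbonded on this side, with O2 and C3 lying between them in the chain. On the product side, N1-C5 is the new bond, and the acetyl group now stands on N1. O2-C5 is lost, which leaves O2 bonded to C3 alone. C3-O2 rises to a double bond, and with its hydrogen C3 is now the carbon of a formyl group. C3-N1 drops to a single bond. N1 is now the nitrogen of the imide, and it holds the acetyl carbon C5 and the formyl carbon C3 by single bonds. Both reaction energies are taken between the reactant and the product, each at its lowest located minimum, the reactant side's energy being taken off the product side's; the class is one in which one molecule becomes another; geometries, harmonic frequencies and energies are all computed at B3LYP-D3(BJ)/def2-SVP in the gas phase. For this step the calculation gives a reaction energy of -17.5 kcal/mol in electronic energy and of -17.1 kcal/mol with zero-point energy: its correction is +0.4 kcal/mol. The correction is a change in zero-point energy, the energy that every vibration keeps even at absolute zero: as many molecules leave as entered, and what changes is how stiff the vibrations are. Taking every class together, over 14,077 computed steps in which one molecule becomes another, none larger than 26 non-hydrogen atoms, the correction has a median of 0.0 kcal/mol, and four in five lie between -0.9 kcal/mol and +1.8 kcal/mol; so a step of no known class is estimated by its electronic reaction energy unchanged, with 1.8 kcal/mol as the margin. Narrowed to this class (147 counted steps) the median correction is +0.9 kcal/mol and four in five fall between +0.4 kcal/mol and +1.1 kcal/mol; this step lies at the lower end of that range. On a further step of the class the estimate of the reaction energy with zero-point energy is its electronic reaction energy plus 0.9 kcal/mol, give or take 0.5 kcal/mol (how far that range reaches from its median); a margin here is on the correction alone, not on the reaction energy's own accuracy. This step by the coarser rule: -17.5 kcal/mol unchanged, against -17.1 kcal/mol from the calculation, a gap of 0.4 kcal/mol, inside that rule's margin of 1.8 kcal/mol. Worked with the class's median, -17.5 kcal/mol plus 0.9 kcal/mol comes to -16.6 kcal/mol, 0.5 kcal/mol from the computed -17.1 kcal/mol, inside the class's margin of 0.5 kcal/mol; on this step the rule by the count of molecules is the closer of the two.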